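`N#Cc1ccc([C:3]2=[CH:6][CH2:7][N:9]=[N:1][CH2:4]2)cc1`

A para-cyanophenyl group sits on C3, one of the two alkene carbons of the six-membered ring, in the reaction `N#Cc1ccc([C:3]2=[CH:6][CH2:7][N:9]=[N:1][CH2:4]2)cc1>>N#Cc1ccc([C:3]([CH:6]=[CH2:7])=[CH2:4])cc1.[N:9]#[N:1]`. The step drawn here, read from left to right, is a retro-Diels-Alder loss of dinitrogen from a 3,6-dihydropyridazine to a diene. The ring of the reactant `N#Cc1ccc([C:3]2=[CH:6][CH2:7][N:9]=[N:1][CH2:4]2)cc1` has six atoms, which read in order C3, C6, C7, N9, N1, C4. It holds two double bonds, C3-C6 between carbons and N1-N9 between nitrogens. C7 and C4 are methylene carbons, each bearing two hydrogens and each bonded to one ring nitrogen: C7 to N9 and C4 to N1. Neither nitrogen bears a hydrogen or any substituent; each is bonded only to its methylene carbon and to the other nitrogen. C6 bears one hydrogen. C3 bears no hydrogen, and its three neighbours are C6, C4 and a carbon of the benzene ring. The cyano group stands para to that point of attachment, and no bond of the benzene ring or the cyano group changes in this step. Two bonds break, C7-N9 and C4-N1, and the ring opens. N1-N9 rises to a triple bond and leaves as dinitrogen, `N#N`. C6-C3 drops to a single bond, while C7-C6 and C3-C4 each rise to a double bond. The product diene `[CH2:7]=[CH:6][C:3](=[CH2:4])c1ccc(C#N)cc1` is an open chain: C4 and C7 are now terminal methylene carbons with no bond to nitrogen, and C3 carries the para-cyanophenyl group at an internal position of the chain. Gas phase, electronic energies, barriers from the reactant at its lowest located minimum; the geometries come from B3LYP-D3(BJ)/def2-SVP. 9.7 kcal/mol at B3LYP-D3(BJ)/def2-SVP, 12.6 kcal/mol at ωB97M-V/def2-TZVP: this step's barrier moves by +2.9 kcal/mol between the two. For that change the class's median is +3.3 kcal/mol over 326 steps computed alike; eight of ten lie between +2.5 kcal/mol and +4.4 kcal/mol; this step lies inside that span. Add the class's median to a barrier at B3LYP-D3(BJ)/def2-SVP: in eight of ten or more of these steps the sum lay within 1.1 kcal/mol of the barrier at ωB97M-V/def2-TZVP; on a next step of the class allow for as much. Held against this step: the sum, 13.0 kcal/mol, lies 0.4 kcal/mol from the barrier at ωB97M-V/def2-TZVP, 12.6 kcal/mol: inside the allowance.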